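What bonds have to be made and broken in `Fc1ccc([C:4]#[N+:9][CH2-:6])cc1.FC(F)C[C:8]#[CH:3]>>Fc1ccc([C:4]2=[N:9][CH2:6][C:8](CC(F)F)=[CH:3]2)cc1`, and what margin should I keep on a further step of this kind?

Two bonds have to be made, C4-C3 and C6-C8. As drawn, from left to right, this step is a 1,3-dipolar cycloaddition of a nitrile ylide to an alkyne.

No pair of atoms comes apart in the drawing, so nothing on the left is broken outright. Take the nitrile ylide, a chain of three atoms: C4, N9 and C6. C4 and N9 share a triple bond, and N9 bears a formal positive charge. C6 is joined to N9 by a single bond and bears a formal negative charge. C4 carries a para-fluorophenyl ring, and C6 carries two hydrogens.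

The alkyne is the partner. C3-C8 is its triple bond, with C3 as the terminal carbon, carrying one hydrogen. C8 carries a difluoroethyl chain: a methylene carbon joined to a carbon with two fluorines and one hydrogen.

The product is a neutral molecule, and neither N9 nor C6 bears a formal charge there. It holds a new five-membered ring with one nitrogen in it. The ring atoms in sequence are C4, C3, C8, C6 and N9. C4 and N9 now share a double bond, and C3-C8 is a double bond. C6 is a methylene carbon between N9 and C8, and the para-fluorophenyl ring on C4 and the difluoroethyl chain on C8 stand on the new ring as its two substituents.

The two levels differ in how the energy is computed, not in the structures: the geometries are those of B3LYP-D3(BJ)/def2-SVP; the comparison is of electronic energies in the gas phase; by reaction energy is meant the difference between the separate, relaxed molecules of the two sides. This step's reaction energy reads -94.9 kcal/mol at B3LYP-D3(BJ)/def2-SVP and -88.4 kcal/mol at B3LYP-D3(BJ)/def2-TZVP; the shift is +6.5 kcal/mol. Over 296 counted steps of this class, the median shift is +5.6 kcal/mol, with eight of ten between +5.1 kcal/mol and +6.4 kcal/mol; this step is among those counted and lies over that span. On a further step of the class, the reaction energy at B3LYP-D3(BJ)/def2-TZVP is estimated as the one at B3LYP-D3(BJ)/def2-SVP plus 5.6 kcal/mol; 0.8 kcal/mol is the margin, as far as that span reaches from the median; what the margin covers is the shift's spread among the counted steps, not the error of either level. For this step the rule yields -94.9 kcal/mol plus 5.6 kcal/mol, that is -89.3 kcal/mol; at B3LYP-D3(BJ)/def2-TZVP the calculation gives -88.4 kcal/mol; the difference, 0.9 kcal/mol, is outside the margin. This step's reaction energy is better taken from ωB97M-V/def2-TZVP, which on the same geometries gives -97.0 kcal/mol.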